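`C[C:9](C)=[NH:3].N/[CH:7]=[CH:6]\N`

Which bonds among C9, N3, C6 and C7 have to be made and broken in `C[C:9](C)=[NH:3].N/[CH:7]=[CH:6]\N>>C[C:9]1(C)[NH:3][CH:6](N)[CH:7]1N`? A carbon-carbon bond forms, a carbon-nitrogen bond forms, a carbon-carbon double bond becomes a single bond and a carbon-nitrogen double bond becomes a single bond: this step and the other members of its class, steps that start from two molecules, taken from a public data set and computed anew, share this pattern of bonds. In the steps of one class the same bonds change and the same ones share an atom; the members have at most 10 non-hydrogen atoms.

Now read the two molecules for yourself. One is the imine of acetone: C9 carries two methyl groups and a double bond to N3, and N3 carries one hydrogen. The other is an ethene with an amino group on each carbon: C6 and C7 share a double bond, each also carries one hydrogen, and the two amino groups are drawn on the same side of that double bond. What has to happen between them? C9-C7 forms, joining the imine carbon to one alkene carbon, and N3-C6 forms, joining the imine nitrogen to the other. And the two double bonds? C6-C7 drops to a single bond, and C9-N3 drops to a single bond. Where are the reacting atoms at the saddle point? They form a ring of four atoms. What is new in the product? It is an azetidine, a saturated ring in which C9 bears its two methyl groups, N3 one hydrogen, and C6 and C7 one amino group and one hydrogen each. Notice C6: it now has two nitrogens on it, N3 and its amino nitrogen.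

Barriers from the separated molecules, in electronic energy, in the gas phase, on geometries optimised at B3LYP-D3(BJ)/def2-SVP. 49.1 kcal/mol at B3LYP-D3(BJ)/def2-SVP, 52.3 kcal/mol at ωB97M-V/def2-TZVP: this step's barrier moves by +3.2 kcal/mol between the two. Among the 85 steps of its class computed alike the median move is +2.7 kcal/mol; between +1.2 kcal/mol and +4.6 kcal/mol lie eight of ten: this step lies inside that span. For a next step computed alike expect the barrier at ωB97M-V/def2-TZVP within 1.9 kcal/mol of its barrier at B3LYP-D3(BJ)/def2-SVP plus the class's median: in the class itself that held for eight of ten or more of the steps. With nothing added this step's barriers at B3LYP-D3(BJ)/def2-SVP and at ωB97M-V/def2-TZVP lie 3.2 kcal/mol apart; adding the median gives 51.8 kcal/mol and leaves 0.5 kcal/mol: within the allowance. This step belongs to the 85 steps counted.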